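`C1C[C:2](=[O+:6][O-:7])C1.CC(=O)OCC[SH:4]`

The bonds to be made, C2-S4 and O7-H4, and the bond to be broken, S4-H4, are named by the atom labels of `C1C[C:2](=[O+:6][O-:7])C1.CC(=O)OCC[SH:4]>>CC(=O)OCC[S:4][C:2]1([O:6][OH:7])CCC1`. As drawn, from left to right, this step is an addition of the S-H bond of a single thiol molecule across a carbonyl oxide, computed in the gas phase. Two separate molecules stand on the left of the arrow and one on the right. The carbonyl oxide, `[O-:7][O+:6]=[C:2]1CCC1`, is built on a four-membered carbocycle. Its reacting carbon, C2, is a ring atom joined by a double bond to O6, and the terminal oxygen O7 is attached to O6. As drawn, O6 bears a formal positive charge and O7 a formal negative charge. The thiol, `CC(=O)OCC[SH:4]`, is an acetate ester whose alcohol part is a two-carbon chain ending in sulfur. That sulfur is S4, and the hydrogen on it is H4. The product, `CC(=O)OCC[S:4][C:2]1([O:6][OH:7])CCC1`, is a neutral molecule with no formal charges. The new bond C2-S4 joins the ring carbon to the sulfur of the thiol, and C2-O6 drops to a single bond. S4-H4 is lost and O7-H4 forms, which makes O6 and O7 the two oxygens of a hydroperoxide group. C2 is now a saturated ring carbon bearing both the sulfur and the hydroperoxide oxygen O6. In this class two molecules become one; a reaction energy here is the product side's energy less the reactant side's, taken between the separate, relaxed molecules of the two sides; energies, geometries and harmonic frequencies alike come from B3LYP-D3(BJ)/def2-SVP, gas phase; 298.15 K, every species an ideal gas at 1 atm; the entropy term means minus the temperature times the entropy of the product side less that of the reactant side, so lost entropy shows as a plus. In electronic energy the reaction energy is -55.0 kcal/mol, in free energy -35.6 kcal/mol: this step's correction comes to +19.4 kcal/mol. By itself the entropy term is +15.3 kcal/mol: of two molecules' translation and rotation only one molecule's is left in the product; zero-point energy and thermal enthalpy make up the other +4.1 kcal/mol of the correction. Taking every class together, over 30,148 computed steps in which two molecules become one, none larger than 28 non-hydrogen atoms, the correction has a median of +18.1 kcal/mol, and four in five lie between +16.0 kcal/mol and +19.8 kcal/mol; without a class to go by, the rule by the count of molecules gives the estimate: the electronic reaction energy plus 18.1 kcal/mol, with a margin of 2.1 kcal/mol. That margin comes from the classes counted, most of them cycloadditions, and does not hold for every class: many steps that join two molecules add only about 15 kcal/mol. +17.8 kcal/mol is the median correction of 92 counted steps of this one class; four in five of them lie from +17.0 kcal/mol to +19.1 kcal/mol; this step lies over that range. For a further step of the class: add 17.8 kcal/mol to its electronic reaction energy to obtain the one in free energy; margin 1.3 kcal/mol (how far that range reaches from its median: at least four in five of the counted steps stay within that margin); the two margins come from how far the corrections scatter; the error of the level itself is in neither. This step by the count of molecules: -36.9 kcal/mol, against -35.6 kcal/mol from the calculation, a gap of 1.3 kcal/mol, inside the count's margin of 2.1 kcal/mol. The class's rule, worked likewise: -55.0 kcal/mol plus 17.8 kcal/mol gives -37.2 kcal/mol, and that lies 1.6 kcal/mol from the computed -35.6 kcal/mol, outside the class's margin of 1.3 kcal/mol; the nearer estimate is the one by the count of molecules.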